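Let us begin with what the forecaster could see and what it could not. It could see the structures, the bonds that change, the level and the medium, and it could see no number from the calculation. We put the same drawing on the board: `C/[C:6](=[C:5](\N)[C:3](=O)O)[N:8](C)N>>C[N:8](N)[C:3](=O)O.C[C:6]#[C:5]N`. Let us read it from the left. C6 carries a methyl group and N8, and N8 carries a methyl group and an amino group. C5 carries an amino group and the carboxyl carbon C3, and C5 and C6 share a double bond. On the right, N8 is bonded to C3 and C5 and C6 share a triple bond, with the amino group still on C5 and the methyl group still on C6. So N8-C3 forms, C3-C5 breaks and N8-C6 breaks, all in the same step. The reacting atoms N8, C6, C5 and C3 form a ring of four atoms at the transition state.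

What could somebody make of this with no computer at hand? The forecaster reasoned that this four-membered arrangement would be a formally forbidden shift. It thought such a shift would be intrinsically costly. The forecaster argued that turning a double bond into a triple bond while cleaving a carbon-carbon bond should be strongly uphill. It concluded that the barrier would have to pay for the four-centre geometry and for that climb as well. The forecaster reasoned that a strongly uphill step of this kind should place its transition state close to the products. It expected C3-C5 to be stretched well past a normal length. It expected N8-C3 to be largely formed. The forecaster concluded that this transition state would be late.

Now we open the optimised structures and take the bonds one by one, beginning with the bond that is made. The path ends with N8-C3 at 1.36 Å at the product end of the path. Going back along the path we meet N8-C3 at 1.53 Å at the transition state. The forecast of 1.70 Å for N8-C3 is 0.17 Å longer than the calculated value.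

The carbon-carbon bond that breaks comes next. We start with C3-C5 at 1.50 Å at the reactant end of the path and arrive at C3-C5 at 1.82 Å at the transition state. The forecast of 2.00 Å for C3-C5 is 0.18 Å longer than the calculated value.

For the bond that N8 gives up we find N8-C6 at 1.43 Å at the reactant end of the path and then N8-C6 at 2.20 Å at the transition state.

Next we ask how high the step climbs. The level is B3LYP-D3(BJ)/def2-SVP in the gas phase and the energies are given in electronic energy, unless something else is named; a barrier is counted from the minimum at the reactant end of the path. We hear from three methods on the same structures, and the one that supplied the geometries speaks at the end. The calculation brings a barrier in electronic energy above the minimum at the reactant end of the path at M06-2X/def2-TZVP//B3LYP-D3(BJ)/def2-SVP in the gas phase that comes to 70.7 kcal/mol. The second method brings a barrier in electronic energy above the minimum at the reactant end of the path at ωB97M-V/def2-TZVP//B3LYP-D3(BJ)/def2-SVP in the gas phase that comes to 70.4 kcal/mol. Then comes a barrier in electronic energy above the minimum at the reactant end of the path at B3LYP-D3(BJ)/def2-SVP in the gas phase that comes to 68.1 kcal/mol. The blind forecast of 55.0 kcal/mol for the barrier in electronic energy above the minimum at the reactant end of the path at B3LYP-D3(BJ)/def2-SVP in the gas phase lies 13.1 kcal/mol under the calculated value.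

Beside the barrier we set a reaction energy in electronic energy between the minima at the two ends of the path at B3LYP-D3(BJ)/def2-SVP in the gas phase that comes to 14.1 kcal/mol.

What remains is the look of the transition state. Charges are IAO charges and bond orders are Wiberg bond orders in the IAO basis. Across the reacting ring we find a bond order of 0.82 for N8-C3 at the transition state and a bond order of 0.49 for C3-C5. Among the two breaking bonds, the bond order of C3-C5 at the transition state, 0.49, is larger than that of N8-C6, 0.25. The bond shared by C5 and C6 carries a bond order of 2.02 for C5-C6 at the transition state.

N8-C3 has made 69% of its change in bond order. For the two breaking bonds, C3-C5 has made 50% of its change in bond order, and N8-C6 has made 75% of its change in bond order. N8-C3 is further along than C3-C5 at the transition state, and N8-C6 is further along than C3-C5 at the transition state. The calculation assigns the step a synchronicity of 0.88 at the transition state. The three forming and breaking bonds have made 65% of their change in bond order on average at the transition state. The blind forecast that the transition state would be late holds: this is a late transition state.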